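In `C[N:9]=[N+:7]=[N-:2].COC(=O)CC[C:8]#[CH:6]>>COC(=O)CC[c:8]1[n:9](C)[n:7][n:2][cH:6]1`, a methyl group sits on N9, one end of the three-nitrogen unit N9, N7, N2, and N2 at the other end carries no substituent. On the alkyne, C8 bears a chain of two methylene groups that ends in the methyl ester, and C6 bears a single hydrogen. Two bonds must form, N9-C8 and N2-C6. The drawn product holds a five-membered ring of C8, N9, N7, N2 and C6, with the methyl group on N9 next to the chain on C8. The step drawn here, read from left to right, is a 1,3-dipolar cycloaddition of an azide to an alkyne. At the saddle point of this step, the reacting atoms form a ring of five atoms. That saddle point and the minima on both sides were optimised at B3LYP-D3(BJ)/def2-SVP in gas phase, and every other level named below is a single point on those geometries.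

How high is the barrier to this ring closure, and what is the reaction energy? How far do the two numbers differ from one level to the next? Unless something else is named, an energy here is an electronic energy at B3LYP-D3(BJ)/def2-SVP in the gas phase and a barrier is counted from the separated molecules. On this footing, the step has a 12.8 kcal/mol barrier at B3LYP-D3(BJ)/def2-SVP in the gas phase, in electronic energy, above the separated molecules. Its two ends are separated by a reaction energy of -77.3 kcal/mol at B3LYP-D3(BJ)/def2-SVP in the gas phase, in electronic energy, between the separate, relaxed molecules of the two sides.

The next level changes the basis set and keeps the functional of the optimisation. There the calculation finds a 17.4 kcal/mol barrier at B3LYP-D3(BJ)/def2-TZVP//B3LYP-D3(BJ)/def2-SVP in the gas phase, in electronic energy, above the separated molecules. Going from B3LYP-D3(BJ)/def2-SVP to B3LYP-D3(BJ)/def2-TZVP//B3LYP-D3(BJ)/def2-SVP, in electronic energy in the gas phase, raises the barrier, counted from the separated molecules, by 4.6 kcal/mol. The two ends of the step are now separated by a reaction energy of -68.5 kcal/mol at B3LYP-D3(BJ)/def2-TZVP//B3LYP-D3(BJ)/def2-SVP in the gas phase, in electronic energy, between the separate, relaxed molecules of the two sides.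

Two further levels keep the basis set of the optimisation and change the functional. One of them assigns the step a 12.7 kcal/mol barrier at PBE0-D3(BJ)/def2-SVP//B3LYP-D3(BJ)/def2-SVP in the gas phase, in electronic energy, above the separated molecules. Going from B3LYP-D3(BJ)/def2-SVP to PBE0-D3(BJ)/def2-SVP//B3LYP-D3(BJ)/def2-SVP, in electronic energy in the gas phase, moves the barrier, counted from the separated molecules, by 0.1 kcal/mol: the two values count as about the same. For the whole step, this level has a reaction energy of -86.6 kcal/mol at PBE0-D3(BJ)/def2-SVP//B3LYP-D3(BJ)/def2-SVP in the gas phase, in electronic energy, between the separate, relaxed molecules of the two sides. The other assigns it a 16.8 kcal/mol barrier at ωB97X-D/def2-SVP//B3LYP-D3(BJ)/def2-SVP in the gas phase, in electronic energy, above the separated molecules. Going from B3LYP-D3(BJ)/def2-SVP to ωB97X-D/def2-SVP//B3LYP-D3(BJ)/def2-SVP, in electronic energy in the gas phase, raises the barrier, counted from the separated molecules, by 4.0 kcal/mol. Its figure for the whole step is a reaction energy of -84.2 kcal/mol at ωB97X-D/def2-SVP//B3LYP-D3(BJ)/def2-SVP in the gas phase, in electronic energy, between the separate, relaxed molecules of the two sides.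

The last level shares its basis set with the first single point and brings in one further functional. The same saddle point then carries a 21.9 kcal/mol barrier at M06-2X/def2-TZVP//B3LYP-D3(BJ)/def2-SVP in the gas phase, in electronic energy, above the separated molecules. The whole step comes to a reaction energy of -73.1 kcal/mol at M06-2X/def2-TZVP//B3LYP-D3(BJ)/def2-SVP in the gas phase, in electronic energy, between the separate, relaxed molecules of the two sides. Going from B3LYP-D3(BJ)/def2-SVP to M06-2X/def2-TZVP//B3LYP-D3(BJ)/def2-SVP, in electronic energy in the gas phase, raises the barrier, counted from the separated molecules, by 9.1 kcal/mol.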